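We draw `CSc1c2c(=O)[nH]c(C)[n:8][c:6]2[n:5](-[c:4]2[c:7](cc(C)c[c:2]2C)[CH3:3])[n:1]1`, molecule A, and start at its methylthio group. The sulfur sits on a carbon of a five-membered ring, and from that carbon we step to a fusion carbon shared with a six-membered ring. That six-membered ring carries a carbonyl, a ring nitrogen with its hydrogen, a carbon with a methyl group, then N8, and it returns to the five-membered ring at C6. From C6 we reach N5, and N5 holds a benzene ring through C4. That benzene ring carries three methyl groups, and the bond N5-C4 is our axis.

Next we draw `CC/N=C1/N(C(/C(=C/c2c[c:14]([CH3:10])[n:15](-[c:11]3[c:9](F)ccc[n:13]3)[c:12]2C)S1)=O)CC`, molecule B, and start at the ethyl group on an imine nitrogen. That nitrogen leads to a five-membered ring holding sulfur, a carbonyl and a second ethyl-bearing nitrogen. A carbon of this ring sends a double bond out to a single methine carbon, and that carbon joins a pyrrole ring. Around the pyrrole we come to N15, which holds a pyridine ring through C11, and the bond N15-C11 is our axis here.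

The source of both geometries and energies is OrbMol v2, which is a neural network potential. In both drawings the axis joins a nitrogen of a five-membered ring to a carbon of a six-membered ring. In each the step is a rotation about the bond that joins two aromatic rings, by way of the flat form. What differs at each axis is the set of four flanking atoms. Next to the axis of molecule A, C6 belongs to a fused ring, N1 is bare, C2 bears a methyl group and C7 bears a methyl group. Of the four atoms beside the axis of molecule B, C12 bears a methyl group, C14 bears a methyl group, N13 is bare and C9 bears a fluorine. These molecules differ in more than the groups next to the axis. Far from the axis, molecule A ends in a methylthio group and molecule B in an ethyl-bearing ring.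

Now we swing the benzene ring of molecule A through the plane of the fused rings. At the top of the barrier C6 of molecule A faces C7 and N1 faces C2. The twist about N5-C4 of molecule A moves from about 75° through 5° at the top of the barrier to about 75°. Where C6 of molecule A passes C7, N8···H3 closes to 2.38 Å at the top of the barrier. Gas-phase electronic energy is meant, measured from the starting minimum. We then read off a 24.2 kcal/mol barrier for molecule A. One starting conformer of each molecule was followed. Past the top, the benzene ring settles into a form drawn like the start. The end minus the start of molecule A is 0.0 kcal/mol, too little to call one the lower. The potential was fitted to ωB97M-V in def2-TZVPD.

Now we swing the pyridine ring of molecule B through the plane of the pyrrole. Going through the plane brings C14 of molecule B past N13 and C12 past C9. The angle between the two ring planes of molecule B goes from about 60° in the starting form to 1° at the top of the barrier and to about 60° in the final form. On the edge where C14 of molecule B faces N13, the closest contact at the top of the barrier is H10···N13 at 2.50 Å. The same reading gives a 15.0 kcal/mol barrier for molecule B. End minus start of molecule B comes to 0.0 kcal/mol, and the two count as level. A single way over the top was found per molecule, and more may exist. We set the two tops side by side on the board. Molecule A has the higher barrier, 9.2 kcal/mol above that of molecule B.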